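Which groups sit on the reacting atoms? The reaction is drawn as `N#CC[C:1]#[N+:2][S-:3].C[C:8](C)=[CH:7]c1ncco1>>C[C:8]1(C)[S:3][N:2]=[C:1](CC#N)[C@H:7]1c1ncco1`. The first molecule is a nitrile sulfide, a chain of three atoms: C1, N2 and S3. C1 is triple-bonded to N2, and N2 is singly bonded to S3. The drawing places a formal positive charge on N2 and a formal negative charge on S3. C1 also bears a methylene group, which in turn bears a cyano group, and that cyano group stays as it is from one side of the arrow to the other.

What stands on the other molecule? Its reacting part is the carbon-carbon double bond C7-C8. C8 bears two methyl groups and no hydrogen. C7 bears one hydrogen and an oxazole ring, attached through the ring carbon that lies between the ring oxygen and the ring nitrogen.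

Which atoms become joined? The product answers this directly. C1, the carbon end of the chain, is bonded to C7, the carbon with the oxazole ring. S3, the sulfur end, is bonded to C8, the carbon with the two methyl groups. Two bonds form in this one step.

What does the product look like as drawn? It holds a five-membered ring of one sulfur, one nitrogen and three carbons. Going round it, one meets S3, N2, C1, C7 and C8. The sulfur-nitrogen bond is present on both sides of the arrow, and the product carries no formal charges. C1 keeps its methylene and cyano groups, C8 keeps both methyl groups, and C7 keeps its oxazole ring and is drawn as a stereocentre.

How high is the barrier to this step?

Energies are electronic, at B3LYP-D3(BJ)/def2-SVP; the barrier is counted from the complex of the two partners; each number in a solvent rests on single points at the gas-phase geometries and is set against the gas phase; 0.5 kcal/mol or less counts as about the same. The calculation gives the step a barrier of 14.4 kcal/mol in the gas phase.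

For acetonitrile, the conductor-like model raises the barrier by 0.4 kcal/mol; SMD raises it by 0.7 kcal/mol: the first counts as about the same as in the gas phase. For toluene, the conductor-like model raises the barrier by 0.2 kcal/mol; SMD raises it by 0.9 kcal/mol: the first counts as about the same as in the gas phase. Acetonitrile and toluene leave the barrier about where the other does, 0.2 kcal/mol apart, both in the conductor-like model.

By charge is meant the IAO charge. The labelled atoms as drawn are C1, N2 and S3 of the nitrile sulfide and C7 and C8 of the double bond: the new bonds C1-C7 and S3-C8 form, C1-N2 drops to a double bond, and C7-C8 drops to a single bond. The labelled atoms bear about as much charge, whatever its sign, at the transition state as at the reactant end of the path. Of every 100 steps computed alike whose labelled atoms bear about as much charge, signs aside, at the transition state, acetonitrile in the conductor-like model lowers the barrier in 48, leaves it about the same in 35 and raises it in 17: this step is one of the 35 with about the same barrier; in SMD acetonitrile raises this step's barrier.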